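`C=C/[CH:4]=[N+:6](\C)[CH2-:2].C[Se][CH:7]=[CH2:8]>>C=C[C@H:4]1[N:6](C)[CH2:2][C@@H:7]([Se]C)[CH2:8]1`

`C=C/[CH:4]=[N+:6](\C)[CH2-:2].CO[CH:7]=[CH2:8]>>C=C[C@@H:4]1[N:6](C)[CH2:2][C@H:7](OC)[CH2:8]1`

The pair shown is made of two reactions of a single class: from left to right as drawn, a 1,3-dipolar cycloaddition of an azomethine ylide to an alkene each time.

Same in both, the methylseleno member and the methoxy member: the left-hand side holds the ylide `C=C/[CH:4]=[N+:6](\C)[CH2-:2]`, with C4, N6 and C2 in a row, a vinyl group on C4 and a methyl group on N6. Formal plus charge on N6, formal minus charge on C2, and a double bond between C4 and N6. Its partner on the left is an alkene with a double bond between C7 and C8, where C8 is a bare methylene end. In the methylseleno member that partner is `C[Se][CH:7]=[CH2:8]`, with selenium bonded to C7 and carrying a methyl group. In the methoxy member it is `CO[CH:7]=[CH2:8]`, with oxygen in that place.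

Right-hand sides: one molecule each, `C=C[C@H:4]1[N:6](C)[CH2:2][C@@H:7]([Se]C)[CH2:8]1` and `C=C[C@@H:4]1[N:6](C)[CH2:2][C@H:7](OC)[CH2:8]1`, with a five-membered ring of C4, N6, C2, C7 and C8 and no formal charges. Two bonds are new: C4-C8 forms and C2-C7 forms. C4-N6 drops to a single bond, and C8-C7 drops to a single bond.

The one group changed is methylseleno against methoxy. On the left it sits on C7, directly on an atom whose bonds change. On the right it sits on that same C7, now a ring carbon bonded to C2 and C8, with C4 and N6 further off.

The reaction energies compared are electronic ones, from the single level B3LYP-D3(BJ)/def2-SVP; structures are not part of the comparison: reactants and products are the gas-phase ones in both media; one definition serves both members: right-hand side less left-hand side, taken between the separate, relaxed molecules of the two sides; a difference of 1.0 kcal/mol or less is too close to call; above that, the lower reaction energy is the more negative or less positive one.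

The reaction energies in the gas phase are -61.1 kcal/mol (the methylseleno member) and -56.1 kcal/mol (the methoxy member), so that the methylseleno member lies 5.0 kcal/mol lower.

In a conductor-like polarizable continuum model of acetonitrile the reaction energy of the methylseleno member is -57.2 kcal/mol and that of the methoxy member -52.9 kcal/mol; the methylseleno member's reaction energy is the lower of the two, by 4.3 kcal/mol.

Subtracting the methylseleno member's reaction energy from the methoxy member's gives the energy of a formal exchange: the methoxy member's reaction forwards, the methylseleno member's backwards.

The step from the gas phase to the conductor-like model of acetonitrile changes the reaction energy of the methylseleno member by +3.9 kcal/mol and that of the methoxy member by +3.2 kcal/mol; the difference was +5.0 kcal/mol and becomes +4.3 kcal/mol: a change of 0.7 kcal/mol.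

For this class the count runs over 381 pairs, which draw on 354 reactions: signs aside, the median is 4.3 kcal/mol for a reaction energy's shift and 0.5 kcal/mol for a difference's change, and 1.0 kcal/mol bounds the change in eight pairs out of ten; ranking is possible in the gas phase for 298 pairs: in the conductor-like model of acetonitrile the ranking comes out the same in 280, opposite in none, too close to call in 18; that count includes this pair.

For a pair of the class that was not counted, estimate the difference in the conductor-like model of acetonitrile by the one in the gas phase; eight times out of ten the two lie within 1.0 kcal/mol; the lower member stays the lower in 280 of 298 pairs that can be ranked; for a single reaction energy the median shift is 4.3 kcal/mol, two times the difference's 0.5 kcal/mol or more; whether the continuum model is right in itself, these counts do not say.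

For this pair the rule is off by 0.7 kcal/mol, a miss within the 1.0 kcal/mol that covers eight pairs in ten; the methylseleno member stays the lower member, in the gas phase and in the conductor-like model of acetonitrile.

How often such an estimate holds was counted on some computed cases of the class; for further cases it may hold less often.

On the same geometries the more reliable ωB97M-V/def2-TZVP gives gas-phase reaction energies of -69.5 kcal/mol for the methylseleno member and -65.8 kcal/mol for the methoxy member.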